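`Br[C:7]#[N+:9][O-:3].C[Si](C)(C)/[CH:2]=[CH:8]\C`

Student: When these two molecules join into a ring, what does the path between them look like, and where on it does the top of the barrier stand?

Start with the ring of five atoms in which everything happens: C7, N9 and O3 from one molecule, C2 and C8 from the other. The three-atom partner is `Br[C:7]#[N+:9][O-:3]`. In it C7 bears a bromine and is drawn with a triple bond to N9, N9 bears a formal positive charge, and O3 a formal negative one. The two-atom partner is the alkene `C[Si](C)(C)/[CH:2]=[CH:8]\C`, in which C2 bears the trimethylsilyl group and C8 a methyl group, the two groups on the same side of the double bond. The product is `C[Si](C)(C)[C@H:2]1[C:7](Br)=[N:9][O:3][C@H:8]1C`.

Reading the drawings side by side tells you which bonds must change. C7-C2 forms and O3-C8 forms, and these two new bonds close the ring. Inside the three-atom partner, the triple bond C7-N9 drops to a double bond. In the alkene, C2-C8 drops to a single bond. The silyl group and the methyl group end up on neighbouring ring carbons.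

That leaves the questions the drawings cannot settle. How high is the barrier? Where on the path does the transition state lie? Does the path pass through any intermediate? How far along is each of the two new bonds at a given point?

Two conventions are needed to follow the numbers. For the energies: unless something else is named, an energy here is an electronic energy at B3LYP-D3(BJ)/def2-SVP in the gas phase, and a barrier is counted from the complex of the two partners. For the bonding: the bond orders are of Wiberg's kind, in the IAO basis and the charges are IAO charges.

Now walk the path from the reactant end, keeping your eye on the two gaps that are to become bonds, between C7 and C2 and between O3 and C8. In the calculation, at 2% of the stretch of the path in which the bonds change the electronic energy at B3LYP-D3(BJ)/def2-SVP in the gas phase is 6.7 kcal/mol above the complex of the two partners, with C7-C2 at 2.66 Å (bond order 0.05), O3-C8 at 2.63 Å (0.05).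

Next, ask about the top. The computed path has a barrier of 10.0 kcal/mol in electronic energy above the complex of the two partners at B3LYP-D3(BJ)/def2-SVP in the gas phase. On the same geometries, a second treatment of the energy yields a barrier of 13.0 kcal/mol in electronic energy above the complex of the two partners at ωB97M-V/def2-TZVP//B3LYP-D3(BJ)/def2-SVP in the gas phase. As for its position, the transition state lies at 28% of the stretch of the path in which the bonds change, and judged by how far the bond changes have come, the transition state is early. On the matter of an intermediate, the path runs in one stage.

How do the two new bonds progress past the top? For the carbon-carbon bond, C7-C2 reaches half of its change at 48% of the stretch of the path in which the bonds change. For the oxygen-carbon bond, O3-C8 reaches half of its change at 55% of that stretch.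

Finally, look at the same two contacts toward the product end of the stretch, where the energy is again given against the complex: at 73% of the stretch of the path in which the bonds change the electronic energy at B3LYP-D3(BJ)/def2-SVP in the gas phase is 12.9 kcal/mol below the complex of the two partners, with C7-C2 at 1.79 Å (bond order 0.82), O3-C8 at 1.91 Å (0.64).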